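`CO[C:2](=O)[C@@:9]1(C)[CH:1]=[CH:4][CH:5]=[C:7]1OC(C)C`

C2-C1 has to be made and C2-C9 has to be broken in `CO[C:2](=O)[C@@:9]1(C)[CH:1]=[CH:4][CH:5]=[C:7]1OC(C)C>>CO[C:2](=O)[C@@H:1]1[C:9](C)=[C:7](OC(C)C)[CH:5]=[CH:4]1`. As drawn, from left to right, this step is a [1,5]-sigmatropic shift of an acyl group around a cyclopentadiene ring.

Note to self, start with the reactant, `CO[C:2](=O)[C@@:9]1(C)[CH:1]=[CH:4][CH:5]=[C:7]1OC(C)C`. It is a cyclopentadiene: a ring of five carbons, running C9, C1, C4, C5, C7 and back to C9. C9 is the one saturated ring carbon. It has no hydrogen and four carbon neighbours: C1 and C7 in the ring, a methyl group, and C2, the carbonyl carbon of the methyl ester. The two ring double bonds are C1-C4 and C5-C7, with the single bond C4-C5 between them. C1, C4 and C5 each carry one hydrogen. C7 carries the isopropoxy group through its oxygen and has no hydrogen.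

Watch which neighbour of C9 takes the ester group: it is C1, the ring carbon with a hydrogen, and the carbon with the ether oxygen stays out of it. C2 keeps its carbonyl oxygen and its methoxy group; its carbon partner changes from C9 to C1.

The ring double bonds have to reorganise as well. C1-C4 drops to a single bond, and so does C5-C7. C9-C7 rises to a double bond, and so does C4-C5. That gives the product, `CO[C:2](=O)[C@H:1]1[CH:4]=[CH:5][C:7](OC(C)C)=[C:9]1C`, a new cyclopentadiene in which C1 is the saturated ring carbon, bearing the ester group and its hydrogen, while the methyl and isopropoxy groups sit on the new C9-C7 double bond. The stereocentre is drawn at C9 in the reactant and at C1 in the product.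

Both barriers are electronic energies in the gas phase, counted from the reactant at its lowest located minimum, on geometries from B3LYP-D3(BJ)/def2-SVP. 29.0 kcal/mol at B3LYP/def2-SVP, 29.6 kcal/mol at B3LYP-D3(BJ)/def2-SVP: this step's barrier moves by +0.6 kcal/mol between the two. Of its class 60 steps are computed alike: for them that move has a median of +0.3 kcal/mol, and eight of ten lie between -0.4 kcal/mol and +1.2 kcal/mol: this step lies inside that span. Between B3LYP/def2-SVP and B3LYP-D3(BJ)/def2-SVP the class's median move is small, +0.3 kcal/mol: on a next step of this class computed alike it is the allowance that counts: 0.9 kcal/mol around the barrier at B3LYP/def2-SVP with the median added, as in eight of ten or more of these steps. On this step itself 29.0 kcal/mol with the median added gives 29.3 kcal/mol, 0.3 kcal/mol from the 29.6 kcal/mol at B3LYP-D3(BJ)/def2-SVP: within that allowance.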